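A: Start with the groups beside the axis in `O=C(O)C[S:5][c:7]1nc2ccc[n:8][c:4]2[n:6]1-[c:1]1[cH:2]cc(C2CC2)c2ccc[cH:10][c:3]21`, compound P, where N6-C1 joins a naphthalene ring system to a pyridine-fused imidazole. Next to the axis of compound P, C3 belongs to a fused ring, C2 bears a hydrogen, C7 bears a sulfur substituent and C4 belongs to a fused ring.

B: Now take `Cc1ccc(-c2nc3ccc[cH:12][c:16]3[c:18](-[c:11]3[c:13]4ccccc4[nH][cH:14]3)[n+:17]2[O-])cc1`, compound Q, where C18-C11 joins a quinazoline ring system to an indole. Of the four atoms beside the axis of compound Q, C16 belongs to a fused ring, N17 bears an N-oxide oxygen, C13 belongs to a fused ring and C14 bears a hydrogen.

A: Behind both energies and geometries stands a neural network potential, OrbMol v2. Before the numbers, compare the drawings. Each axis has a ring-fusion atom beside it at both ends. Compound P has a ring nitrogen at one end of its axis and a carbon at the other, whereas compound Q has carbon at both ends.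

B: The step, each time, is the passage of two linked aromatic rings through one plane.

A: Which atoms meet along the way? In the flat form of compound P C7 lines up with C2, and C4 with C3.

B: And in the other molecule? At the top of the barrier C16 of compound Q faces C14 and N17 faces C13.

A: The measure is gas-phase electronic energy, from the starting form.

B: Our computation returns a barrier of 27.6 kcal/mol for compound P.

A: Each barrier comes from one starting conformer only.

B: How far does the axis turn? The twist about N6-C1 of compound P reads 6° at the top of the barrier, against about 75° in the starting form and about 75° in the final form.

A: What happens on the edge holding the sulfur arm? Where C7 of compound P passes C2, S5···H2 closes to 2.16 Å at the top of the barrier.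

B: What about the opposite edge? On the edge where C4 of compound P faces C3, the closest contact at the top of the barrier is N8···H10 at 2.09 Å.

A: Does the axis bond itself change? N6-C1 of compound P reads 1.45 Å at the top of the barrier, against 1.43 Å in the starting form and 1.43 Å in the final form.

B: And the angle at N6? In the starting form the angle C4-N6-C1 of compound P is 127°, at the top of the barrier 132°, in the final form 128°.

A: How do the two ends compare? The end minus the start of compound P is 0.6 kcal/mol, too little to call one the lower.

B: Turning to the indole case, we have a climb of 12.8 kcal/mol to the saddle point for compound Q.

A: What do the ring planes do? The angle between the two ring planes of compound Q reads 9° at the top of the barrier, against about 55° in the starting form and about 55° in the final form.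

B: Which hydrogens meet? Where C16 of compound Q passes C14, H12···H14 closes to 1.76 Å at the top of the barrier.

A: One transition state was computed per molecule, and others may exist.

B: And the ends here? The end minus the start of compound Q comes to 0.1 kcal/mol, and the two count as level.

A: The potential was built to copy ωB97M-V/def2-TZVPD.

B: Now set the two molecules side by side.

A: Compound P has the higher barrier, 14.8 kcal/mol above that of compound Q.

B: Compound P carries an acid arm and a cyclopropyl group, and compound Q carries a tolyl group.

A: These are different molecules, so a gap in barrier need not come from the axis alone.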